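The forecaster thought at once of a cycloaddition in which a linear three-atom unit would add across a carbon-carbon double bond in one event. The drawn structures set the frame for that thought. The reaction is `[CH:9]#[N+:8][O-:2].O=C1CCC[C:4](Cl)=[CH:1]1>>O=C1CCC[C@@:4]2(Cl)[O:2][N:8]=[CH:9][C@@H:1]12`, and partner A is `[CH:9]#[N+:8][O-:2]`, which bears O2, N8 and C9, and partner B is `O=C1[CH:1]=[C:4](Cl)CCC1`, which bears C1 and C4. In partner A the terminal carbon C9 is joined to N8, which bears the formal positive charge, and N8 is joined to O2, which bears the formal negative charge. Partner B is a six-membered ring holding a ketone; C1 is the ring carbon next to the carbonyl group, and C4 is its doubly bonded neighbour, which carries the chlorine. The bond C9-C1 forms and the bond O2-C4 forms, so a second ring is fused onto the ring of partner B in the product `O=C1CCC[C@@]2(Cl)ON=C[C@@H]12`.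

The forecaster reasoned that the carbonyl group would pull the vacant pi level of the alkene down and gather it on the carbon that carries the chlorine. It reasoned that the oxygen end of the three-atom unit would hold the greater share of the filled pi level. The pairing as drawn should therefore suit the leading orbital interaction, and the forecaster expected an easy step for a cycloaddition of this kind. The forecaster thought that the small three-atom unit would bring no hindrance of its own, so that the only obstacle would lie at the fully substituted C4. Attraction between the two molecules was expected to help in keeping the barrier down.

On the geometry, the forecaster expected the two new bonds to be unequal at the saddle point. The carbon-carbon contact should be the shorter one, the forecaster argued, since it would form at the more open carbon beside the carbonyl group. The carbon-oxygen contact was expected to stay longer, because it would involve the chlorinated carbon and what the forecaster judged the weaker terminus. Both distances were expected to remain well away from their final values, with the three-atom unit still close to linear, and the forecaster concluded that the transition state would lie early on the path.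

In the optimised saddle point the reacting atoms form a ring of five atoms, and the vibrational analysis yields a single imaginary frequency of 457i cm-1. The carbon-carbon contact is taken up at this point: the geometry has C9-C1 measuring 2.13 Å at the transition state, against C9-C1 measuring 1.50 Å at the product end of the path. The blind forecast of 2.15 Å for C9-C1 at the transition state was 0.02 Å too long, which counts as a hit. The carbon-oxygen contact is the other closing side of the ring, and the same structure has O2-C4 measuring 2.36 Å, against O2-C4 measuring 1.41 Å at the product end of the path. For this second distance, the blind forecast of 2.45 Å for O2-C4 at the transition state was 0.09 Å too long, which counts as a hit.

How much bonding these distances carry is a matter of bond orders; the charges are IAO charges and the bond orders are of Wiberg's kind, in the IAO basis, at B3LYP-D3(BJ)/def2-SVP. By that analysis C9-C1 has made 33% of its change in bond order at the transition state, and O2-C4 has made 22% of its change in bond order. On average the two forming bonds stand at 27% of their change in bond order. Within partner B the calculation finds a bond order of 1.49 for C1-C4, and within partner A it finds a bond order of 2.14 for C9-N8 and a bond order of 1.41 for N8-O2. As to where the saddle point stands on the path, the blind forecast that the transition state would be early holds: the transition state is early. The path has a single stage.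

The height of the saddle point remains, and a convention is needed for it: energies are given in electronic energy at B3LYP-D3(BJ)/def2-TZVP//B3LYP-D3(BJ)/def2-SVP in the gas phase, unless something else is named, and a barrier is counted from the separated molecules. The two frontier pairings can be set side by side beforehand: the gap from the HOMO of partner A to the LUMO of partner B at B3LYP-D3(BJ)/def2-SVP, 5.8 eV, is smaller than the gap from the HOMO of partner B to the LUMO of partner A at B3LYP-D3(BJ)/def2-SVP, 7.2 eV. The cost of reaching the saddle-point geometry can be divided between the two molecules and their mutual attraction: the 20.4 kcal/mol of electronic energy to distort partner A, the 5.8 kcal/mol of electronic energy to distort partner B and the electronic interaction energy of -16.7 kcal/mol between them add up to the barrier of 9.5 kcal/mol in electronic energy above the separated molecules at B3LYP-D3(BJ)/def2-SVP in the gas phase. For the overall change the calculation gives a reaction energy of -36.0 kcal/mol in electronic energy between the separate, relaxed molecules of the two sides at B3LYP-D3(BJ)/def2-TZVP//B3LYP-D3(BJ)/def2-SVP in the gas phase. With the triple-zeta energies on the same geometries, the climb comes out as a 12.0 kcal/mol barrier in electronic energy above the separated molecules at B3LYP-D3(BJ)/def2-TZVP//B3LYP-D3(BJ)/def2-SVP in the gas phase. The blind forecast of 11.0 kcal/mol for the barrier in electronic energy above the separated molecules at B3LYP-D3(BJ)/def2-TZVP//B3LYP-D3(BJ)/def2-SVP in the gas phase was 1.0 kcal/mol too low, which counts as a hit. This step's reaction energy is better taken from ωB97M-V/def2-TZVP, which on the same geometries gives -47.5 kcal/mol.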